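Four bonds have to change in `Fc1cc(F)cc([CH2:6][OH:5])c1.C[N:1]=[CH2:2]>>Fc1cc(F)cc([CH:6]=[O:5])c1.C[NH:1][CH3:2]`. Two form, H6-C2 and H5-N1, and two break, H6-C6 and O5-H5. As drawn, from left to right, this step is an uncatalysed transfer of two hydrogens from an alcohol to an imine.

The alcohol holds a six-membered ring with two fluorine atoms on it. C6 stands on that ring and bears O5, H6 and one further hydrogen, and O5 bears H5. In the other molecule, N1 carries a methyl group and a double bond to C2, and C2 is a methylene end. Reading the two sides of the arrow, H6 goes from C6 to C2 and H5 goes from O5 to N1. Both hydrogens leave the alcohol for the molecule that holds N1.

C6-O5 rises to a double bond, and C2-N1 drops to a single bond. On the right, C6 keeps its ring and its one further hydrogen. N1 bears the former H5, C2 and its methyl group, and C2 has become a second methyl group by taking up H6. The fluorine atoms keep their bonds as drawn, so all the drawn change falls on six atoms: C6, O5, H6, H5, N1 and C2.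

Energies and bond orders enter from here on. Throughout, the level here is B3LYP-D3(BJ)/def2-SVP in the gas phase and the kind of energy electronic energy, save where another is named; a barrier is measured from the complex of the two partners. Further, by bond order is meant the Wiberg bond order in the IAO basis, by charge the IAO charge. The path runs in one stage.

Where do H6 and H5 stand on the way up? 26% of the way along the stretch of the path in which the bonds change the electronic energy at B3LYP-D3(BJ)/def2-SVP in the gas phase lies 21.0 kcal/mol above the complex of the two partners; H6-C2 measures 1.73 Å (bond order 0.12), H5-N1 measures 1.44 Å (0.25), H6-C6 measures 1.14 Å (0.81), O5-H5 measures 1.03 Å (0.63).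

Each labelled bond has a length and a bond order at every point of the path. Where along the stretch does the transition state lie? The transition state lies at 44% of the stretch of the path in which the bonds change.

A place on the path is one thing and a height is another. How high does the transition state stand? The calculation gives a 29.2 kcal/mol barrier at B3LYP-D3(BJ)/def2-SVP in the gas phase, in electronic energy, above the complex of the two partners. Beside it stands a 36.3 kcal/mol barrier at ωB97M-V/def2-TZVP//B3LYP-D3(BJ)/def2-SVP in the gas phase, in electronic energy, above the complex of the two partners.

The four bonds offer their own way of judging the place. Is the transition state early, central or late? Early or late is judged here by the bond orders: on average the four forming and breaking bonds have come 47% of their way at the transition state (early under 40%, late over 60%), which makes it central; the place on the way, in per cent of the stretch, is a second measure.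

H6-C2 and H5-N1 both belong to the molecule on the right. Where do these two bonds stand toward the close of the stretch? 93% of the way along the stretch of the path in which the bonds change the electronic energy at B3LYP-D3(BJ)/def2-SVP in the gas phase lies 5.7 kcal/mol above the complex of the two partners; H6-C2 measures 1.12 Å (bond order 0.87), H5-N1 measures 1.02 Å (0.85), H6-C6 measures 1.89 Å (0.07), O5-H5 measures 1.76 Å (0.06).

The point at 93% of that stretch is not the path's end: its energy stands 9.3 kcal/mol above the minimum at the product end of the path. The step has a -3.6 kcal/mol reaction energy at B3LYP-D3(BJ)/def2-SVP in the gas phase, in electronic energy, between the minima at the two ends of the path.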